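`CCC(=O)c1cccc(-[n:6]2[n:4][c:3](C)[o:5][c:1]2=O)c1`

C3-O5 and N6-C1 are the two bonds to track in `CCC(=O)c1cccc(-[n:6]2[n:4][c:3](C)[o:5][c:1]2=O)c1>>CCC(=O)c1cccc([N-:6][N+:4]#[C:3]C)c1.O=[C:1]=[O:5]`. The step drawn here, read from left to right, is a loss of carbon dioxide from a 1,3,4-oxadiazol-2(3H)-one to a nitrile imine.

Both of those bonds break, no new bond forms, and one molecule becomes two. The reactant has a five-membered ring that runs N6, N4, C3, O5, C1 and back to N6. N6 is the ring nitrogen that carries the benzene ring. N4 is its neighbour, a nitrogen with no substituent, drawn with a double bond to C3. C3 carries a methyl group and is joined to the ring oxygen O5. C1 stands between O5 and N6 and holds an exocyclic carbonyl oxygen without a label. On the benzene ring a propanoyl group stands meta to N6, away from all the labelled atoms.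

Cutting C3-O5 and N6-C1 opens the ring at two places. C1 departs with O5 and the carbonyl oxygen as carbon dioxide, and C1-O5 rises to a double bond. The other product is the open chain C3, N4, N6, with C3-N4 drawn as a triple bond. N4 carries a formal positive charge and N6 a formal negative charge. C3 now has just two neighbours, N4 and the methyl carbon, and N6 has just two, N4 and the benzene ring.

Every barrier is taken from the reactant at its lowest located minimum; the barriers told here are electronic energies, all at B3LYP-D3(BJ)/def2-SVP; every structure stays as optimised in the gas phase; a solvent model changes the energy alone. In the gas phase this step's barrier is 53.6 kcal/mol; in a conductor-like polarizable continuum model of acetonitrile it is 49.6 kcal/mol, and the shift is -4.0 kcal/mol. Taking the 111 counted steps of the class together, the shifts centre on a median of -4.0 kcal/mol, with eight of ten inside -5.4 kcal/mol to -2.7 kcal/mol; this step, itself counted, lies within that span. When a further step of the class is taken up, the estimate of the barrier in the conductor-like model of acetonitrile is the value in the gas phase less 4.0 kcal/mol; the margin that goes with the estimate is 1.4 kcal/mol, the farthest that the span runs from its median; the margin is on the shift alone, not on how true the continuum model is. For the step at hand, 53.6 kcal/mol less 4.0 kcal/mol gives 49.6 kcal/mol, the very value computed in the conductor-like model of acetonitrile, to the tenth; the barrier in the gas phase, left as it is, lies 4.0 kcal/mol from the value computed in the conductor-like model of acetonitrile.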